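`CS(=O)(=O)[C@@H:2]1[CH:7]=[CH:9][CH2:4]1`

On C2 sits a methylsulfonyl group, with one hydrogen beside it; C4 is a methylene carbon with two hydrogens and no substituent; C7 and C9 carry one hydrogen each: `CS(=O)(=O)[C@@H:2]1[CH:7]=[CH:9][CH2:4]1>>CS(=O)(=O)/[CH:2]=[CH:7]\[CH:9]=[CH2:4]`. As drawn, from left to right, this step is an electrocyclic ring opening of a cyclobutene.

Reactant first. The ring has four carbons, in the order C2, C7, C9, C4, and C2-C4 is a single bond of that ring. C7-C9 is its one double bond. C2 is a stereocentre as drawn: its four different neighbours are the sulfur of the sulfonyl group, the hydrogen, the alkene carbon C7 and the methylene carbon C4. The carbon-sulfur bond stands unchanged on both sides of the arrow, and the two oxygens and the methyl group on sulfur stay as they are. So the substituent is attached directly to one end of the bond that has to go, and the other end of that bond, C4, bears hydrogen alone.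

Now the changes. C2-C4 breaks, and the four carbons stay linked as a chain. C2-C7 rises to a double bond. C9-C4 rises to a double bond. C7-C9 drops to a single bond. What is new in the product is the open chain with its two double bonds: C2 is now an alkene carbon bearing the sulfonyl group and one hydrogen, C4 is a methylene end, and across C2-C7 the sulfonyl group and C9 stand on the same side, as drawn.

On geometries from B3LYP-D3(BJ)/def2-SVP throughout: electronic energies in the gas phase, with barriers from the reactant at its lowest located minimum. -0.9 kcal/mol: by so much this step's barrier moves from B3LYP/def2-SVP, 35.0 kcal/mol, to B3LYP-D3(BJ)/def2-SVP, 34.1 kcal/mol. The class's own record, 208 steps computed alike: a median move of -0.7 kcal/mol, eight of ten from -1.0 kcal/mol to +0.1 kcal/mol: this step lies inside that span. In eight of ten or more of these steps the class's median, added to the barrier at B3LYP/def2-SVP, gave the barrier at B3LYP-D3(BJ)/def2-SVP to within 0.8 kcal/mol: on a next step of the class computed alike allow for that much. For this step too the sum came within the allowance: 34.3 kcal/mol, 0.2 kcal/mol from its barrier at B3LYP-D3(BJ)/def2-SVP.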